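The bond to break in `COC(OC)[C:2]1=[CH:7][C:1](=O)[C@H:4]1C>>COC(OC)/[C:2]([CH:7]=[C:1]=O)=[CH:4]/C` is C1-C4, the ring bond between the carbonyl carbon C1 and C4, the carbon that carries the methyl group. No bond has to be made between two atoms that were apart. The rest of the work lies in bonds already there: C1-C7 rises to a double bond, C2-C4 rises to a double bond, and C7-C2 drops to a single bond.

Reading the drawing on the left, C1, C7, C2 and C4 make up a four-membered ring, with the ketone oxygen on C1, a hydrogen on C7, and the acetal carbon with its two methoxy groups on C2. C4 holds a hydrogen and the methyl group. On the right, the same carbons run as an open chain from C4 through C2 and C7 to C1. C4 keeps its hydrogen and methyl group and is now one end of a carbon-carbon double bond to C2, while C1 has double bonds to both C7 and the oxygen. The acetal carbon stays on C2 on both sides. As drawn, from left to right, this step is an electrocyclic ring opening of a cyclobutenone to a vinylketene.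

For the energies, the level here is B3LYP-D3(BJ)/def2-SVP in the gas phase and the kind of energy electronic energy, save where another is named; a barrier is measured from the minimum at the reactant end of the path. For the bonds, by bond order is meant the Wiberg bond order in the IAO basis, by charge the IAO charge.

Take C1-C4, the bond to watch on this path: how long is it at the opening point of the stretch, and how high does the energy stand there? At 1% of the stretch of the path in which the bonds change the electronic energy at B3LYP-D3(BJ)/def2-SVP in the gas phase is 10.6 kcal/mol above the minimum at the reactant end of the path, with C1-C4 at 1.65 Å (bond order 0.86).

At what point of the stretch is C1-C4 midway through its change? C1-C4 has made half of its change by 47% of the stretch of the path in which the bonds change.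

How high is the barrier to opening the ring at C1-C4? The calculation gives a barrier of 28.5 kcal/mol in electronic energy above the minimum at the reactant end of the path at B3LYP-D3(BJ)/def2-SVP in the gas phase. Beside it stands a barrier of 31.6 kcal/mol in electronic energy above the minimum at the reactant end of the path at ωB97M-V/def2-TZVP//B3LYP-D3(BJ)/def2-SVP in the gas phase.

Where does the transition state lie? Judged by how far the bond change has come at the transition state, 56% (under 40% early, over 60% late), the transition state is central; the per cent of the stretch says where it lies on the way, which is another measure. The path runs in one stage.

Then back to C1-C4: what length and bond order does it have close to the top of the barrier? At 52% of the stretch of the path in which the bonds change the electronic energy at B3LYP-D3(BJ)/def2-SVP in the gas phase is 28.5 kcal/mol above the minimum at the reactant end of the path, with C1-C4 at 2.09 Å (bond order 0.43). At 52% of that stretch the path is not yet at its end: the energy there lies 33.6 kcal/mol above the minimum at the product end of the path. The whole step comes out with a -5.1 kcal/mol reaction energy in electronic energy between the minima at the two ends of the path at B3LYP-D3(BJ)/def2-SVP in the gas phase.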